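`O=[c:6]1[o:5][c:9](-c2ccc(-c3ccoc3)s2)[n:8][s:2]1`

Bonds to keep track of: C9-O5 and S2-C6, in this step: `O=[c:6]1[o:5][c:9](-c2ccc(-c3ccoc3)s2)[n:8][s:2]1>>O=[C:6]=[O:5].c1cc(-c2ccc([C:9]#[N+:8][S-:2])s2)co1`.

The step drawn here, read from left to right, is a loss of carbon dioxide from a 1,3,4-oxathiazol-2-one to a nitrile sulfide.

Reactant first. It holds three rings of five atoms each: the oxathiazolone, a thiophene and a furan. In the oxathiazolone, C6 is bonded to S2 and O5 and carries an exocyclic oxygen as its carbonyl oxygen. O5 links C6 to C9, and C9 is bonded to N8, which in turn is bonded to S2. Of the ring atoms, C9 is the one with a carbon substituent: a thiophene, attached through a carbon next to the thiophene sulfur. The other carbon next to that sulfur bears the furan, attached through a furan carbon one atom removed from the furan oxygen. C6 has its carbonyl oxygen, while S2, N8 and O5 carry no substituent.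

Two bonds break: C9-O5 and S2-C6. Neither product contains a bond between atoms that were unbonded in the reactant. What is new on the product side is bond multiplicity. C6-O5 rises to a double bond, and C6 with its two oxygens is now a separate molecule, carbon dioxide, linear as drawn. The other product is the nitrile sulfide. There C9-N8 is drawn as a triple bond, with a formal plus charge on N8 and a formal minus charge on the terminal S2. C9 has the thiophene as its other partner, and the furan is on the far side of that thiophene.

Only the level of the energy changes: the geometries are those of B3LYP-D3(BJ)/def2-SVP; the comparison is of electronic energies in the gas phase; reaction energies are differences between the separate, relaxed molecules of the two sides.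

For this step the calculation gives a reaction energy of 13.3 kcal/mol at B3LYP-D3(BJ)/def2-SVP and of 22.1 kcal/mol at ωB97M-V/def2-TZVP: the reaction energy shifts by +8.8 kcal/mol.

For this class (261 counted steps), the median shift is +7.5 kcal/mol and eight of ten fall between +6.1 kcal/mol and +9.0 kcal/mol; this step is among those counted and lies inside that span.

As to a further step of the class, the estimate of the reaction energy at ωB97M-V/def2-TZVP is the value at B3LYP-D3(BJ)/def2-SVP plus 7.5 kcal/mol; the margin is 1.5 kcal/mol, as far as that span reaches from the median; it is the shift's spread that the margin measures: how near either level comes to the true value is another matter.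

Worked on this step, 13.3 kcal/mol plus 7.5 kcal/mol makes 20.8 kcal/mol, where ωB97M-V/def2-TZVP gives 22.1 kcal/mol; 1.3 kcal/mol apart, inside the margin.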